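One change separates these two reactions. In the hydrogen member the diene is `[CH2:2]=[CH:3][CH:4]=[CH2:9]`, and in the fluoro member it is `[CH2:2]=[CH:3]/[CH:4]=[CH:9]/F`: a hydrogen on the end carbon C9 has been replaced by fluorine. The partner is the aldehyde `CC(C)[CH:5]=[O:8]` in both.

Now I place that change. C9 is a reacting atom. The C9-O8 bond forms in this step, and at the other end of the diene the C2-C5 bond forms. C3-C4 rises to a double bond. C2-C3 and C4-C9 drop to single bonds, and so does C5-O8. I count the atoms of the product ring: C2, C3, C4, C9, O8 and C5, six in all. The fluorine therefore sits directly on an atom that gains a bond.

That leaves me three questions. What happens to the barrier? How far has each new bond come at each transition state? Where does each step end?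

I begin with the barrier, and I fix my terms: energies are given in electronic energy at ωB97M-V/def2-TZVP//B3LYP-D3(BJ)/def2-SVP in the gas phase, unless something else is named, and a barrier is counted from the separated molecules. The members are compared by their exo transition states, and the endo ones are left out. For this pair, from the hydrogen member to the fluoro member the barrier in electronic energy above the separated molecules at ωB97M-V/def2-TZVP//B3LYP-D3(BJ)/def2-SVP in the gas phase goes down by 3.7 kcal/mol, from 27.9 kcal/mol to 24.2 kcal/mol.

Next, the transition states, one at a time. The group stands on C9. The bond to ask about now is C9-O8. For this I need one convention: bond orders are Wiberg bond orders in the IAO basis, at B3LYP-D3(BJ)/def2-SVP. I take the hydrogen member: C9-O8 has covered 36% of the way to its product bond order at the transition state of the hydrogen member. I set the fluoro member beside it: C9-O8 has covered 31% of the way to its product bond order at the transition state of the fluoro member.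

Then I move to the other new bond, C2-C5, between the diene terminus and the carbonyl carbon. I check the two forming distances as well. The two members are about the same in the C2-C5 distance, the C9-O8 distance and the share of its change in bond order that C2-C5 has made, all at the transition state.

Now the end of the step, with the six-membered ring closed in each member. The reaction energy in electronic energy between the separate, relaxed molecules of the two sides at ωB97M-V/def2-TZVP//B3LYP-D3(BJ)/def2-SVP in the gas phase for the hydrogen member, -26.7 kcal/mol, is higher than that for the fluoro member, -36.2 kcal/mol.

One more look at the two barriers. The barrier in electronic energy above the separated molecules at B3LYP-D3(BJ)/def2-SVP in the gas phase for the fluoro member, 19.3 kcal/mol, is lower than that for the hydrogen member, 22.8 kcal/mol.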